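Start with what sits on the reacting atoms in `Clc1ccc([C:2]#[N+:5][S-:9])cc1.O=C[CH:4]=[CH2:3]>>O=C[C@H:4]1[S:9][N:5]=[C:2](c2ccc(Cl)cc2)[CH2:3]1`. On the left you have a chain of three atoms, C2, N5 and S9. C2 carries a benzene ring with a chlorine para to the chain. N5 stands in the middle, triple-bonded to C2 and single-bonded to S9, and it is drawn with a formal positive charge. S9 is the terminal atom, drawn with a formal negative charge, and it bears nothing else. And the other partner? Its carbon-carbon double bond joins C3 and C4. C3 is a bare methylene end, while C4 carries one hydrogen and the formyl group, so you find a carbonyl right next to a reacting atom.

What has to happen? Count the ends. The chain offers you C2 and S9, and the double bond offers you C3 and C4. Which end meets which? Read it off the product: C2 is bonded to C3, and S9 is bonded to C4. Two bonds form, C2-C3 and S9-C4, in the same step. What gives way? C2-N5 drops to a double bond, and C3-C4 drops to a single bond. Now walk round the product: C4, S9, N5, C2, C3 and back to C4, which makes a ring of five atoms. The chlorophenyl group stays on C2, the formyl group stays on C4, and the drawn product carries no formal charge. C4 now has four different neighbours: hydrogen, the formyl carbon, S9 and C3. In the transition state of this step, the carbonyl of the formyl group lies s-cis to the reacting C3-C4 double bond.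

How high is the saddle point on the way to this ring? Energies are electronic, at B3LYP-D3(BJ)/def2-SVP; the barrier is counted from the complex of the two partners; each number in a solvent rests on single points at the gas-phase geometries and is set against the gas phase; 0.5 kcal/mol or less counts as about the same. For the closing of the ring, the calculation finds a barrier of 10.2 kcal/mol in the gas phase. For acetonitrile, the conductor-like model lowers the barrier by 1.3 kcal/mol; SMD lowers it by 1.4 kcal/mol. For toluene, the conductor-like model lowers the barrier by 0.7 kcal/mol; SMD lowers it by 0.7 kcal/mol. Of the two solvents in the conductor-like model, acetonitrile gives the lower barrier, by 0.6 kcal/mol. The charges are IAO charges. The labelled atoms are C2, N5 and S9 of the chain and C3 and C4 of the aldehyde, and at them C2-C3 and S9-C4 form, C2-N5 drops to a double bond and C3-C4 drops to a single bond. The labelled atoms bear about as much charge, whatever its sign, at the transition state as at the reactant end of the path. In every 100 steps computed alike whose labelled atoms bear about as much charge, signs aside, at the transition state, acetonitrile in the conductor-like model lowers the barrier in 51, raises it in 16 and leaves it about the same in 33: this step belongs to the 51 with the lower barrier; in SMD acetonitrile lowers this step's barrier.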